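Note to self: sort out what "the barrier" means for this one. As drawn in `Clc1ccc([N:7]=[N+:2]=[N-:6])cc1.FC(F)C[C:1]#[CH:9]>>FC(F)C[c:1]1[n:6][n:2][n:7](-c2ccc(Cl)cc2)[cH:9]1`, the para-chlorophenyl ring sits on N7, the azide nitrogen at the aryl end, with N2 in the middle and N6 at the free end. On the alkyne, C9 carries a hydrogen and C1 carries a methylene, which leads on to the difluoromethyl end. The step drawn here, read from left to right, is a 1,3-dipolar cycloaddition of an azide to an alkyne. Two bonds form, N7-C9 and N6-C1. The product holds a five-membered ring of three nitrogens and two carbons.

The forecaster judged the chlorine too remote to have more than a small effect. It reasoned that the difluoro group would pull only mildly through the methylene. The forecaster pictured an ordinary uncatalysed reaction of two closed-shell partners. It reasoned that the linear azide and the alkyne would have to distort before bonding could begin, and that this distortion would be the price paid in the electronic barrier. The forecaster reasoned that two pi bonds would be exchanged for two sigma bonds, and that the new ring would add to the driving force.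

Now, how high is the saddle point? Convention for everything below: unless the sentence names something else, read every energy as electronic energy at ωB97M-V/def2-TZVP on geometries from B3LYP-D3(BJ)/def2-SVP in the gas phase and every barrier as measured from the separated molecules. The climb comes out as a 19.9 kcal/mol barrier above the separated molecules, in electronic energy at ωB97M-V/def2-TZVP//B3LYP-D3(BJ)/def2-SVP in the gas phase. The blind forecast of 22.0 kcal/mol for the barrier in electronic energy above the separated molecules at ωB97M-V/def2-TZVP//B3LYP-D3(BJ)/def2-SVP in the gas phase proved 2.1 kcal/mol too high.

Next, the kinds of energy, one at a time. With zero-point energy included, the saddle point stands at a 20.5 kcal/mol barrier above the separated molecules, in electronic energy with zero-point energy at ωB97M-V/def2-TZVP//B3LYP-D3(BJ)/def2-SVP in the gas phase. The enthalpy of activation is the enthalpy of the transition state minus the enthalpy of whatever the count starts from. Here that quantity is a 20.3 kcal/mol barrier above the separated molecules, in enthalpy at ωB97M-V/def2-TZVP//B3LYP-D3(BJ)/def2-SVP in the gas phase. Free energy comes next, and the harmonic treatment has a 32.3 kcal/mol barrier above the separated molecules, in free energy (harmonic, 1 atm) at ωB97M-V/def2-TZVP//B3LYP-D3(BJ)/def2-SVP in the gas phase. Handling the low modes after Grimme brings a 34.0 kcal/mol barrier above the separated molecules, in free energy (low modes after Grimme, 1 atm) at ωB97M-V/def2-TZVP//B3LYP-D3(BJ)/def2-SVP in the gas phase. The standard state is the last thing to vary, and the harmonic treatment there has a 30.4 kcal/mol barrier above the separated molecules, in free energy (harmonic, 1 M) at ωB97M-V/def2-TZVP//B3LYP-D3(BJ)/def2-SVP in the gas phase. With the low modes after Grimme in that same standard state, the figure is a 32.1 kcal/mol barrier above the separated molecules, in free energy (low modes after Grimme, 1 M) at ωB97M-V/def2-TZVP//B3LYP-D3(BJ)/def2-SVP in the gas phase.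

So far the zero has been the two molecules apart. The other zero is the complex that they form. From that complex, the climb is a 23.8 kcal/mol barrier above the complex of the two partners, in electronic energy at ωB97M-V/def2-TZVP//B3LYP-D3(BJ)/def2-SVP in the gas phase. The Grimme free energy in the same standard state has a 25.7 kcal/mol barrier above the complex of the two partners, in free energy (low modes after Grimme, 1 M) at ωB97M-V/def2-TZVP//B3LYP-D3(BJ)/def2-SVP in the gas phase.

Last, where the step leads. The path has a reaction energy that comes to -69.4 kcal/mol between the minima at the two ends of the path, in electronic energy at ωB97M-V/def2-TZVP//B3LYP-D3(BJ)/def2-SVP in the gas phase. The geometry method has a reaction energy that comes to -67.6 kcal/mol between the minima at the two ends of the path, in electronic energy at B3LYP-D3(BJ)/def2-SVP in the gas phase. The calculation finds a reaction energy that comes to -73.3 kcal/mol between the separate, relaxed molecules of the two sides, in electronic energy at ωB97M-V/def2-TZVP//B3LYP-D3(BJ)/def2-SVP in the gas phase. The blind forecast of -62.0 kcal/mol for the reaction energy in electronic energy between the separate, relaxed molecules of the two sides at ωB97M-V/def2-TZVP//B3LYP-D3(BJ)/def2-SVP in the gas phase proved 11.3 kcal/mol too high.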